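`CC[c:6]1o[cH:9][cH:7][cH:5]1.FC[CH:8]=[O:4]`

Let us start with what is drawn on the board. An ethyl group sits on C6 of the furan ring, and C9, on the other side of the ring oxygen, carries only hydrogen. In the second molecule a fluoromethyl group sits on the carbonyl carbon C8, which is double-bonded to O4. We write the step as `CC[c:6]1o[cH:9][cH:7][cH:5]1.FC[CH:8]=[O:4]>>CC[C@:6]12O[C@H:9]([CH:7]=[CH:5]1)[C@@H:8](CF)[O:4]2`. As drawn, from left to right, this step is a hetero-Diels-Alder reaction of a diene with a heterodienophile.

Reading across the arrow, C9-C8 forms and C6-O4 forms. C8-O4 drops to a single bond, C7-C5 rises to a double bond, C9-C7 drops to a single bond, and C5-C6 drops to a single bond. C6 then carries both oxygens and the ethyl group. The path we follow is the exo one, with six reacting atoms in the ring.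

What should this cost, judging from the drawings alone? The forecaster reasoned that the furan ring must give up its aromatic stabilization, and that this would raise the barrier and eat into the energy released. It argued that the carbonyl pi bond is stronger than an alkene pi bond. It reasoned that the new carbon-oxygen sigma bond would be only modestly stronger than a carbon-carbon sigma bond. The forecaster concluded that the net gain in bond energy would be small. It expected the ethyl group on C6 to help somewhat. It expected the fluoromethyl group on C8 to make the aldehyde more reactive than a plain one. The forecaster concluded that the barrier would remain raised and that the step would be only mildly downhill.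

Now we fix our terms: the level is ωB97M-V/def2-TZVP//B3LYP-D3(BJ)/def2-SVP in the gas phase, the energies are given in electronic energy and a barrier is counted from the separated molecules, unless something else is named. For the climb to the saddle point, the calculation gives a barrier of 17.8 kcal/mol in electronic energy above the separated molecules at ωB97M-V/def2-TZVP//B3LYP-D3(BJ)/def2-SVP in the gas phase. The blind forecast of 27.0 kcal/mol for the barrier in electronic energy above the separated molecules at ωB97M-V/def2-TZVP//B3LYP-D3(BJ)/def2-SVP in the gas phase proved 9.2 kcal/mol too high.

Now let us look at where the count begins. The two partners can first settle into a complex, and from that minimum we have a barrier of 22.8 kcal/mol in electronic energy above the complex of the two partners at ωB97M-V/def2-TZVP//B3LYP-D3(BJ)/def2-SVP in the gas phase. How far apart do the two zeros lie? Counted from the complex of the two partners the barrier in electronic energy at B3LYP-D3(BJ)/def2-SVP in the gas phase is 7.5 kcal/mol higher than counted from the separated molecules. Keep basis-set superposition in mind: with a double-zeta basis, partners that sit close use each other's basis functions, so the complex and the saddle point both come out a few kcal/mol too low relative to the separated molecules.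

Next we keep the same structures and change the method. Level after level on the same structures (the saddle point and the minima on both sides, from B3LYP-D3(BJ)/def2-SVP), the barrier in electronic energy above the separated molecules in the gas phase reads 15.6 kcal/mol at B3LYP-D3(BJ)/def2-SVP, 14.2 kcal/mol at B3LYP-D3(BJ)/6-31G(d), 17.4 kcal/mol at M06-2X/6-311+G(d,p), 15.1 kcal/mol at PBE0-D3(BJ)/def2-TZVP and 17.8 kcal/mol at ωB97M-V/def2-TZVP. Taking the shifts one at a time, with B3LYP-D3(BJ)/def2-SVP as the reference, B3LYP-D3(BJ)/6-31G(d)//B3LYP-D3(BJ)/def2-SVP gives a barrier, counted from the separated molecules, that is 1.4 kcal/mol lower, in electronic energy in the gas phase. Moving along the list, with B3LYP-D3(BJ)/def2-SVP as the reference, M06-2X/6-311+G(d,p)//B3LYP-D3(BJ)/def2-SVP gives a barrier, counted from the separated molecules, that is 1.8 kcal/mol higher, in electronic energy in the gas phase. The remaining entry completes the comparison: with B3LYP-D3(BJ)/def2-SVP as the reference, PBE0-D3(BJ)/def2-TZVP//B3LYP-D3(BJ)/def2-SVP moves the barrier, counted from the separated molecules, by no more than 0.5 kcal/mol, in electronic energy in the gas phase: the two values count as about the same.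

Last, we surround the molecules with a continuum. For toluene, the barrier, counted from the separated molecules, moves by 0.3 kcal/mol on the way from the gas phase into a conductor-like polarizable continuum model of toluene, at B3LYP-D3(BJ)/def2-SVP, in electronic energy: the two values count as about the same. With the second description of that solvent, the barrier, counted from the separated molecules, moves by 0.4 kcal/mol on the way from the gas phase into the SMD (solvation model based on density) continuum model of toluene, at B3LYP-D3(BJ)/def2-SVP, in electronic energy: the two values count as about the same. Turning to acetonitrile, the barrier, counted from the separated molecules, moves by 0.5 kcal/mol on the way from the gas phase into a conductor-like polarizable continuum model of acetonitrile, at B3LYP-D3(BJ)/def2-SVP, in electronic energy: the two values count as about the same. With its second description, the barrier, counted from the separated molecules, moves by 0.6 kcal/mol on the way from the gas phase into the SMD (solvation model based on density) continuum model of acetonitrile, at B3LYP-D3(BJ)/def2-SVP, in electronic energy: the two values count as about the same.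

Where does the step lead? We arrive at a reaction energy that comes to -4.6 kcal/mol in electronic energy between the separate, relaxed molecules of the two sides at ωB97M-V/def2-TZVP//B3LYP-D3(BJ)/def2-SVP in the gas phase. The blind forecast of -7.0 kcal/mol for the reaction energy in electronic energy between the separate, relaxed molecules of the two sides at ωB97M-V/def2-TZVP//B3LYP-D3(BJ)/def2-SVP in the gas phase proved 2.4 kcal/mol too low. We also find a reaction energy that comes to 0.5 kcal/mol in electronic energy between the minima at the two ends of the path at ωB97M-V/def2-TZVP//B3LYP-D3(BJ)/def2-SVP in the gas phase. We note a reaction energy that comes to 6.8 kcal/mol in electronic energy between the minima at the two ends of the path at B3LYP-D3(BJ)/def2-SVP in the gas phase.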